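`[CH2:5]=[CH:9][CH:8]=[CH2:1].C1CC1[CH:4]=[O:2]>>C1CC1[C@H:4]1[CH2:5][CH:9]=[CH:8][CH2:1][O:2]1`

`C/[CH:1]=[CH:8]/[CH:9]=[CH2:5].C1CC1[CH:4]=[O:2]>>C[C@H:1]1[CH:8]=[CH:9][CH2:5][C@H:4](C2CC2)[O:2]1`

As drawn, from left to right, either reaction is a hetero-Diels-Alder reaction of a diene with a heterodienophile.

The single change between the two structures is one group on C1, a terminal carbon of the diene: the methyl member has a methyl group there, and the hydrogen member has a hydrogen in its place. The diene of the hydrogen member is butadiene, and that of the methyl member is butadiene with the methyl group on one end. In both members the diene chain runs C1, C8, C9, C5, and C5 is an unsubstituted methylene end. The partner is the same aldehyde in both: C4 is the carbonyl carbon, O2 is the carbonyl oxygen, and a cyclopropyl group stands on C4. Two bonds form in each reaction, C5-C4 and C1-O2, and no bond breaks outright. C4-O2, C5-C9 and C8-C1 each drop to a single bond, while C9-C8 rises to a double bond. The changed group therefore sits directly on a reacting atom, the carbon that bonds to O2. Each product is a dihydropyran, a six-membered ring of O2, C1, C8, C9, C5 and C4, with the cyclopropyl group on C4. The product of the methyl member also bears the methyl group on C1, next to the ring oxygen.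

One set of geometries, from the gas phase, serves both media; no lower barrier is named where the two lie within 1.0 kcal/mol; the barriers are given in electronic energy, all of them at B3LYP-D3(BJ)/def2-SVP; a barrier means, for both members, the height above the separated molecules. Each member's transition state is the exo one; the endo paths are not compared here.

In the gas phase, the hydrogen member has a barrier of 25.4 kcal/mol and the methyl member one of 22.6 kcal/mol: the two lie 2.8 kcal/mol apart, and the methyl member has the lower barrier.

In a conductor-like polarizable continuum model of acetonitrile one finds a barrier of 26.2 kcal/mol for the hydrogen member and of 23.6 kcal/mol for the methyl member, a gap of 2.6 kcal/mol with the methyl member as the lower.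

Going from the gas phase to the conductor-like model of acetonitrile, the barrier of the hydrogen member moves by +0.8 kcal/mol, that of the methyl member by +1.0 kcal/mol; with its sign, as the methyl member's barrier less the hydrogen member's, the gap reads -2.8 kcal/mol and then -2.6 kcal/mol: a move of 0.2 kcal/mol.

Among 501 counted pairs that 513 reactions of the class form, by size, the median move is 0.9 kcal/mol for a barrier and 0.6 kcal/mol for a gap, and eight gaps of ten move by 1.3 kcal/mol or less; the order that is called in the gas phase, in 350 pairs, stands in the conductor-like model of acetonitrile in 322, is turned round in none and is too close to call in 28; the count takes in this pair too.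

Turning to a further pair of the class, the gap in the gas phase carries over to the conductor-like model of acetonitrile as it is, within 1.3 kcal/mol in eight cases of ten; a barrier by itself moves by 0.9 kcal/mol in the median, more than a gap (0.6 kcal/mol) but less than twice as far; these numbers are on the change of medium alone, not on how true the continuum model is.

The gap of this pair moves by 0.2 kcal/mol, which lies within the 1.3 kcal/mol that covers eight cases of ten; the pair's order holds: the methyl member has the lower barrier in the gas phase and in the conductor-like model of acetonitrile.

How often such an estimate holds was counted on some computed cases of the class; for further cases it may hold less often.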